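Which bonds have to be made and broken in `C1CC1[C:7](C1CC1)=[CH:4][CH2:8][N:6]=[N+:1]=[N-:3]>>C1CC1[C:7](C1CC1)([N:3]=[N+:1]=[N-:6])[CH:4]=[CH2:8]`? N3-C7 forms and N6-C8 breaks.

As drawn, from left to right, this step is a [3,3]-sigmatropic shift of an allylic azide (Winstein rearrangement).

What does the reactant carry at these atoms? The methylene carbon C8 bears N6, one end of the azide chain N6, N1, N3, and is joined to C4, which bears one hydrogen. C4 is doubly bonded to C7, and C7 carries two cyclopropyl rings. In the azide chain, N1 has the formal positive charge and N3, the other end, the formal negative charge.

Where do the two reacting ends stand? N3 and C7 are the two ends of the six-atom chain N3, N1, N6, C8, C4, C7.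

What happens between the carbons? C4-C7 drops to a single bond, and C8-C4 rises to a double bond.

What is new in the product? C7 now bears N3 beside C4 and its two cyclopropyl rings, C4 and C8 make up a vinyl group, and N6 is the free end of the azide, with the formal negative charge.

Electronic energies in the gas phase, barriers from the reactant at its lowest located minimum; both levels on geometries from B3LYP-D3(BJ)/def2-SVP. This step's barrier reads 24.0 kcal/mol at B3LYP-D3(BJ)/def2-SVP and 21.1 kcal/mol at B3LYP-D3(BJ)/def2-TZVP, a move by -2.9 kcal/mol. That move has a median of -2.2 kcal/mol in its class (71 steps computed alike) and runs from -2.6 kcal/mol to -1.6 kcal/mol in eight of ten: this step lies under the lower end of that span. For a next step computed alike expect the barrier at B3LYP-D3(BJ)/def2-TZVP within 0.6 kcal/mol of its barrier at B3LYP-D3(BJ)/def2-SVP plus the class's median: eight of ten or more of the counted steps lay inside. Taken as it is, this step's barrier at B3LYP-D3(BJ)/def2-SVP misses the one at B3LYP-D3(BJ)/def2-TZVP by 2.9 kcal/mol; the class's median added gives a sum of 21.8 kcal/mol, 0.7 kcal/mol away: outside the allowance. This step belongs to the 71 steps counted.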